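`C[C:1](=O)[C@:3](C)(N)[CH2:7][OH:9]`

Four atoms make up the ring in which everything happens at the saddle point: C1, C3, C7 and O9. In the starting material `C[C:1](=O)[C@:3](C)(N)[CH2:7][OH:9]` three of the ring's sides are already there as ordinary single bonds. C1 is the ketone carbon, carrying its methyl group and its carbonyl oxygen. C3 is the carbon next to it, bearing a methyl group, the amino group and the methylene carbon C7. C7 in turn holds the hydroxyl oxygen O9. The ring's fourth side is the gap between O9 and C1.

Read across to the products and the bookkeeping is plain. C1-O9 forms, which turns the acetyl group into acetic acid, `C[C:1](=O)[OH:9]`. C3-C1 breaks, and C7-O9 breaks, so the hydroxyl group leaves its methylene carbon and goes over to the carbonyl carbon. C3-C7 rises to a double bond, and what remains is the enamine `C=C(C)N`. The whole step reads `C[C:1](=O)[C@:3](C)(N)[CH2:7][OH:9]>>C[C:3](N)=[CH2:7].C[C:1](=O)[OH:9]`.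

The saddle point and the minima on both sides of it were optimised at B3LYP-D3(BJ)/def2-SVP in the gas phase; the other levels are single points on those structures. Two things are open for someone who wants to quote a barrier for this fragmentation. How high is it? And by how much does the number differ when another level is named beside it?

For the convention, what follows is electronic energy at B3LYP-D3(BJ)/def2-SVP in the gas phase wherever nothing else is named, with each barrier counted from the minimum at the reactant end of the path.

The shifts come before the heights. Leaving off the dispersion correction is the nearest change in name: going from B3LYP-D3(BJ)/def2-SVP to B3LYP/def2-SVP//B3LYP-D3(BJ)/def2-SVP, in electronic energy in the gas phase, moves the barrier, counted from the minimum at the reactant end of the path, by 0.3 kcal/mol, which counts as about the same. Next in line is a different level with a triple-zeta basis set: going from B3LYP-D3(BJ)/def2-SVP to M06-2X/def2-TZVP//B3LYP-D3(BJ)/def2-SVP, in electronic energy in the gas phase, raises the barrier, counted from the minimum at the reactant end of the path, by 6.4 kcal/mol. For the last level of the set, going from B3LYP-D3(BJ)/def2-SVP to ωB97M-V/def2-TZVP//B3LYP-D3(BJ)/def2-SVP, in electronic energy in the gas phase, raises the barrier, counted from the minimum at the reactant end of the path, by 4.1 kcal/mol.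

Now the heights themselves, in the same order of levels. As the calculation has it, the barrier in electronic energy above the minimum at the reactant end of the path in the gas phase, always with the saddle point and the minima on both sides as optimised at B3LYP-D3(BJ)/def2-SVP, comes to 63.9 kcal/mol at B3LYP-D3(BJ)/def2-SVP, 64.2 kcal/mol at B3LYP/def2-SVP, 70.3 kcal/mol at M06-2X/def2-TZVP and 68.0 kcal/mol at ωB97M-V/def2-TZVP.

What does the step return once acetic acid and the enamine have formed? At the geometry's own level the computed result is a reaction energy in electronic energy between the minima at the two ends of the path at B3LYP-D3(BJ)/def2-SVP in the gas phase that comes to -5.5 kcal/mol. With the dispersion term left off there is a reaction energy in electronic energy between the minima at the two ends of the path at B3LYP/def2-SVP//B3LYP-D3(BJ)/def2-SVP in the gas phase that comes to -7.0 kcal/mol. The third level in the row yields a reaction energy in electronic energy between the minima at the two ends of the path at M06-2X/def2-TZVP//B3LYP-D3(BJ)/def2-SVP in the gas phase that comes to -3.4 kcal/mol. The fourth closes the row with a reaction energy in electronic energy between the minima at the two ends of the path at ωB97M-V/def2-TZVP//B3LYP-D3(BJ)/def2-SVP in the gas phase that comes to -3.1 kcal/mol.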